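A lactone bridge, a dimethylamide group and a trifluoromethyl group sit on or next to the reacting atoms of `CN(C)C(=O)[C:1]1=[CH:2][C@@H:4]2[C:9](=O)[O:10][C@H:7]1[C:5](C(F)(F)F)=[CH:8]2>>O=[C:9]=[O:10].CN(C)C(=O)[c:1]1[cH:7][c:5](C(F)(F)F)[cH:8][cH:4][cH:2]1`. As drawn, from left to right, this step is a retro-Diels-Alder loss of carbon dioxide from the bicyclic adduct of a 2-pyrone and an alkyne. The reactant is built on a six-membered carbocycle with C4 and C7 as its bridgeheads, both drawn as stereocentres with one hydrogen each. A two-atom lactone link spans these bridgeheads: C4 is bonded to the carbonyl carbon C9, C7 is bonded to the ring oxygen O10, and O10 is bonded to C9. Next to C7 stand C1, which carries the dimethylamide group, and C5, which carries the trifluoromethyl group. Next to C4 stand C2 and C8, each with one hydrogen. Two molecules stand on the product side. One is carbon dioxide, made up of C9, O10 and the carbonyl oxygen of the lactone. The other is a benzene ring with the dimethylamide group on C1 and the trifluoromethyl group on C5, in a meta relation. C4-C9 and C7-O10 break, and the drawing joins no atoms that were apart. O10-C9 rises to a double bond. In the benzene ring, C4-C8, C4-C2, C5-C7 and C7-C1, drawn single in the reactant, and C2-C1 and C8-C5, drawn double there, stand as ring bonds. C4 and C7 are ring carbons there, each with its hydrogen and with no stereo mark. A reaction energy is the difference between the separate, relaxed molecules of the two sides; one set of geometries, optimised at B3LYP-D3(BJ)/def2-SVP, serves both levels; all energies are electronic energies in the gas phase. This step's reaction energy reads -46.5 kcal/mol at M06-2X/def2-TZVP and -43.8 kcal/mol at ωB97M-V/def2-TZVP; the shift is +2.7 kcal/mol. Among the 367 steps counted for this class, the shift has its median at +2.7 kcal/mol; +2.4 kcal/mol to +3.2 kcal/mol holds eight of ten; this step, one of those counted, lies inside that span. On a further step of the class, add 2.7 kcal/mol to its reaction energy at M06-2X/def2-TZVP to estimate the one at ωB97M-V/def2-TZVP, give or take 0.5 kcal/mol, that span's farthest reach from its median; what the margin covers is the shift's spread among the counted steps, not the error of either level. Worked on this step, -46.5 kcal/mol plus 2.7 kcal/mol makes -43.8 kcal/mol: the value at ωB97M-V/def2-TZVP, to the tenth.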